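Study note on one ring closure. What the forecaster could see: the structures, the bonds that change, the level and the medium. What it could not see: any number from the calculation.

The step as drawn is `CC(C)Oc1ccc(/[N:3]=[C:1](\C)[N:5]=[N+:6]=[N-:8])cc1>>CC(C)Oc1ccc(-[n:3]2[c:1](C)[n:5][n:6][n:8]2)cc1`. As drawn, from left to right, this step is an azide-tetrazole ring closure.

Reading the structures, N3 bears the aryl ring, and the para position of that ring carries the isopropoxy group. C1 bears the methyl group and is double-bonded to N3. N5 links C1 to the azide chain, which runs N5, N6, N8. N3-N8 is the new bond, and it closes a five-membered ring of N3, C1, N5, N6 and N8. Nothing is marked to break. C1-N5, N3-C1 and N6-N8 stay as bonds and change in order.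

The forecaster reasoned that the lone pair on N3 would attack N8 in an easy closure. It reasoned that the isopropoxy group would push electron density through the ring toward N3 and make that nitrogen a stronger nucleophile. The forecaster thought the main cost would be bending the chain so that N3 and N8 could approach, and that the azide would have to give up some of its linearity. The forecaster judged that this cost would set the height of the barrier. The forecaster reasoned that a strong driving force for ring formation should leave N3-N8 still stretched at the transition state. The forecaster judged that the transition state would be central, since bending and partial delocalization should already be required there.

Now the energies. The level is ωB97M-V/def2-TZVP//B3LYP-D3(BJ)/def2-SVP in the gas phase and the energies are given in electronic energy, unless something else is named; a barrier is counted from the minimum at the reactant end of the path. How high is the climb? For this closure the calculation gives a barrier of 14.3 kcal/mol in electronic energy above the minimum at the reactant end of the path at ωB97M-V/def2-TZVP//B3LYP-D3(BJ)/def2-SVP in the gas phase. The blind forecast of 15.0 kcal/mol for the barrier in electronic energy above the minimum at the reactant end of the path at ωB97M-V/def2-TZVP//B3LYP-D3(BJ)/def2-SVP in the gas phase lies 0.7 kcal/mol over the calculated value and counts as a hit. Across the whole step comes a -19.7 kcal/mol reaction energy in electronic energy between the minima at the two ends of the path at ωB97M-V/def2-TZVP//B3LYP-D3(BJ)/def2-SVP in the gas phase. The path runs in one stage.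

Next, the geometry of the new bond. The closed ring has N3-N8 measuring 1.36 Å at the product end of the path. The optimised saddle point has N3-N8 measuring 2.18 Å at the transition state. The forecast of 2.05 Å for N3-N8 is 0.13 Å shorter than the calculated value and counts as a hit.

For the electronic side, a convention comes in: the charges are IAO charges and the bond orders are of Wiberg's kind, in the IAO basis, at B3LYP-D3(BJ)/def2-SVP. The calculation assigns N3 with a charge of -0.32 e at the reactant end of the path and N3 with a charge of -0.24 e at the transition state. The partner atom has N8 with a charge of -0.13 e at the reactant end of the path and N8 with a charge of -0.08 e at the transition state.

How far have the bonds come at the saddle point? The structure there shows N3-N8 with a bond order of 0.32 and C1-N5 with a bond order of 1.13. The two remaining bonds on the list appear as N3-C1 with a bond order of 1.69 and N6-N8 with a bond order of 2.21. N3-N8 has made 24% of its change in bond order. On the position of the saddle point along the path, the blind forecast that the transition state would be central does not hold: this is an early transition state.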